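`Clc1ccc([C@H:9]([O:8][CH:7]=[CH2:1])[CH:2]=[CH2:5])cc1`

Notes to self on the bond changes: C1-C5 forms and O8-C9 breaks, and everything else is reshuffling between those two. The labelled reaction is `Clc1ccc([C@H:9]([O:8][CH:7]=[CH2:1])[CH:2]=[CH2:5])cc1>>Clc1ccc(/[CH:9]=[CH:2]/[CH2:5][CH2:1][CH:7]=[O:8])cc1`.

Reading the reactant `Clc1ccc([C@H:9]([O:8][CH:7]=[CH2:1])[CH:2]=[CH2:5])cc1`: O8 links the vinyl unit C7, C1 to the carbon C9, and C9 carries both the chlorophenyl ring and the second vinyl unit C2, C5. The two methylene ends C1 and C5 are the termini that have to meet. In the product `Clc1ccc(/[CH:9]=[CH:2]/[CH2:5][CH2:1][CH:7]=[O:8])cc1`, C7-O8 rises to a double bond, giving the aldehyde, and C9-C2 rises to a double bond next to the aryl ring. C1-C7 drops to a single bond. C2-C5 drops to a single bond too. At the saddle point the reacting atoms C1, C7, O8, C9, C2 and C5 form a ring of six atoms, and its shape is a chair.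

All geometries, meaning the saddle point and the minima on both sides, were optimised at B3LYP-D3(BJ)/def2-SVP in the gas phase. The two further levels are single points on those structures. What I want to keep for later: how does the barrier of this one step differ when the energy is taken at each of the further levels? And what are the barriers themselves?

Convention before any value appears: energies are given in electronic energy at B3LYP-D3(BJ)/def2-SVP in the gas phase, unless something else is named, and a barrier is counted from the reactant at its lowest located minimum.

Shifts come ahead of the barriers. For the Minnesota-type level, in electronic energy in the gas phase, the change from B3LYP-D3(BJ)/def2-SVP to M06-2X/6-311+G(d,p)//B3LYP-D3(BJ)/def2-SVP raises the barrier, counted from the reactant at its lowest located minimum, by 6.9 kcal/mol. For the remaining level, in electronic energy in the gas phase, the change from B3LYP-D3(BJ)/def2-SVP to PBE0-D3(BJ)/def2-TZVP//B3LYP-D3(BJ)/def2-SVP raises the barrier, counted from the reactant at its lowest located minimum, by 1.4 kcal/mol.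

Now the barriers, geometry's own level leading and then the same order as above. The climb to the chair saddle point comes out as a 23.9 kcal/mol barrier in electronic energy above the reactant at its lowest located minimum at B3LYP-D3(BJ)/def2-SVP in the gas phase. The single point next in line gives a 30.8 kcal/mol barrier in electronic energy above the reactant at its lowest located minimum at M06-2X/6-311+G(d,p)//B3LYP-D3(BJ)/def2-SVP in the gas phase. Closing the set is a 25.3 kcal/mol barrier in electronic energy above the reactant at its lowest located minimum at PBE0-D3(BJ)/def2-TZVP//B3LYP-D3(BJ)/def2-SVP in the gas phase.

Reaction energies get their own paragraph, same order of levels. From vinyl ether to aldehyde the optimisation level yields a reaction energy of -21.5 kcal/mol in electronic energy between the separate, relaxed molecules of the two sides at B3LYP-D3(BJ)/def2-SVP in the gas phase. Then comes a reaction energy of -19.0 kcal/mol in electronic energy between the separate, relaxed molecules of the two sides at M06-2X/6-311+G(d,p)//B3LYP-D3(BJ)/def2-SVP in the gas phase. The remaining entry for my notes is a reaction energy of -22.4 kcal/mol in electronic energy between the separate, relaxed molecules of the two sides at PBE0-D3(BJ)/def2-TZVP//B3LYP-D3(BJ)/def2-SVP in the gas phase.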